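Start with the bonds: in `CCC[c:9]1[n:6][n:5](C)[c:2](=O)[o:4]1>>CCC[C:9]#[N+:6][N-:5]C.O=[C:2]=[O:4]`, C9-O4 and N5-C2 have to break, and no bond between separate atoms is drawn as new. Look at the ring of five atoms on the left. C9 carries the propyl chain, N5 carries the methyl group, and C2 carries the oxygen outside the ring. Which fragments come away? Cut those two bonds and C2 leaves with O4 and its own oxygen as `O=[C:2]=[O:4]`, while the remaining atoms stay joined as `CCC[C:9]#[N+:6][N-:5]C`. What else has to change? C2-O4 rises to a double bond, and C9-N6 ends up drawn as a triple bond.

As drawn, from left to right, this step is a loss of carbon dioxide from a 1,3,4-oxadiazol-2(3H)-one to a nitrile imine.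

Two questions are now open. How high is the saddle point between these two ends? And when somebody quotes "the barrier", which of several numbers do they mean?

Here is our convention: energies are given in electronic energy at ωB97M-V/def2-TZVP//B3LYP-D3(BJ)/def2-SVP in the gas phase, unless something else is named, and a barrier is counted from the minimum at the reactant end of the path. On that footing, the calculation gives a 58.6 kcal/mol barrier in electronic energy above the minimum at the reactant end of the path at ωB97M-V/def2-TZVP//B3LYP-D3(BJ)/def2-SVP in the gas phase. What do you quote once zero-point energy comes in? You quote a 55.6 kcal/mol barrier in electronic energy with zero-point energy above the minimum at the reactant end of the path at ωB97M-V/def2-TZVP//B3LYP-D3(BJ)/def2-SVP in the gas phase. And for enthalpy? The computed value is a 56.2 kcal/mol barrier in enthalpy above the minimum at the reactant end of the path at ωB97M-V/def2-TZVP//B3LYP-D3(BJ)/def2-SVP in the gas phase.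

The next barrier is the one that transition-state theory places in the exponent of a rate constant, the quantity that says how fast molecules cross at a given temperature. For this ring, the harmonic treatment brings you to a 54.7 kcal/mol barrier in free energy (harmonic, 1 atm) above the minimum at the reactant end of the path at ωB97M-V/def2-TZVP//B3LYP-D3(BJ)/def2-SVP in the gas phase. Looked at as a shift, going from electronic energy to free energy (harmonic, 1 atm) at B3LYP-D3(BJ)/def2-SVP in the gas phase lowers the barrier, counted from the minimum at the reactant end of the path, by 3.9 kcal/mol.

Does the treatment of the low modes change the number? The calculation reports a 54.9 kcal/mol barrier in free energy (low modes after Grimme, 1 atm) above the minimum at the reactant end of the path at ωB97M-V/def2-TZVP//B3LYP-D3(BJ)/def2-SVP in the gas phase. What about the standard state? Swap it, and the harmonic treatment gives a 54.7 kcal/mol barrier in free energy (harmonic, 1 M) above the minimum at the reactant end of the path at ωB97M-V/def2-TZVP//B3LYP-D3(BJ)/def2-SVP in the gas phase. With the low modes handled as before, the same swap gives a 54.9 kcal/mol barrier in free energy (low modes after Grimme, 1 M) above the minimum at the reactant end of the path at ωB97M-V/def2-TZVP//B3LYP-D3(BJ)/def2-SVP in the gas phase.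

Where does the step lead, then? The path ends with a reaction energy of 42.8 kcal/mol in electronic energy between the minima at the two ends of the path at B3LYP-D3(BJ)/def2-SVP in the gas phase. The same path carries a reaction energy of 49.0 kcal/mol in electronic energy between the minima at the two ends of the path at ωB97M-V/def2-TZVP//B3LYP-D3(BJ)/def2-SVP in the gas phase.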